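The two partners are `OCO` and `[H]/N=N/N=C`, with labels `O[CH2:10][OH:7]` and `[H]/[N:6]=[N:3]/[N:9]=[CH2:11]`. In the first, C10 carries two hydroxyl groups and two hydrogens; one of these hydrogens is H10, and one hydroxyl group is O7 with its hydrogen H7. The second is a chain of three nitrogens ending in a methylene group: N6 bears a hydrogen and is doubly bonded to N3, N3 is singly bonded to N9, and N9 is doubly bonded to C11. The products are drawn as `[H]/[O+]=[CH:10]\[O-:7]` and `[NH2:6]/[N:3]=[NH+:9]/[CH2-:11]`. Two hydrogens therefore pass from one partner to the other. O7-H7 breaks and H7-N6 forms; C10-H10 breaks and H10-N9 forms. In the product chain, as drawn, N9 has a positive and C11 a negative formal charge, and the fragment left around C10 is likewise drawn with separated charges. At the transition state seven of the named atoms form a ring, and C11 stands outside it.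

From the structures alone the forecaster reasoned that the two transfers are not equivalent. It reasoned that moving a hydrogen from a hydroxyl oxygen to the azo nitrogen should be cheap. Taking H10 off a saturated carbon was expected to demand much stretching of its bond to carbon, and the forecaster thought that the accepting nitrogen would have to be made electrophilic beforehand. The forecaster argued that putting H7 on N6 would do just this. It therefore expected H7-N6 to change before H10-N9, and it expected a path in two stages through a single saddle point. The forecaster judged that the charge-separated products should lie above the reactant complex, so that the transition state would be late. The forecaster concluded that generating a carbanion-like methylene end by cleaving such a bond should be costly, so that the barrier would be high.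

Two conventions apply to what follows: by bond order is meant the Wiberg bond order in the IAO basis, by charge the IAO charge. For the energies, the level is B3LYP-D3(BJ)/def2-SVP in the gas phase and the energies are given in electronic energy, unless something else is named; a barrier is counted from the complex of the two partners.

The place to inspect along the path is the top of the profile, where all four bonds to the migrating hydrogens can be set side by side: 58% into the stretch of the path in which the bonds change, the electronic energy at B3LYP-D3(BJ)/def2-SVP in the gas phase stands at 38.6 kcal/mol above the complex of the two partners; H10-N9 is 1.43 Å long (bond order 0.34), H7-N6 is 1.10 Å long (0.69), C10-H10 is 1.36 Å long (0.48), O7-H7 is 1.48 Å long (0.21). Concerning position, the blind forecast that the transition state would be late holds: judged by how far the bond changes have come, the transition state is late. H7-N6 is further along than H10-N9 at the transition state, and along the path H7-N6 and O7-H7 change together. As to the sequence of the two new bonds to nitrogen, the blind forecast that H7-N6 would change before H10-N9 along the path holds: along the path H10-N9 lags behind H7-N6. The midpoints of these two bonds locate them on the path: H7-N6 reaches half of its change at 44% of the stretch of the path in which the bonds change, whereas H10-N9 reaches half of its change at 61% of that stretch. The blind forecast that the path would run in two stages does not hold: along the path the bonds change in one stage.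

What remains to look at is the product end, where both hydrogens sit on nitrogen and the contacts to their former partners can be examined: 98% into the stretch of the path in which the bonds change, the electronic energy at B3LYP-D3(BJ)/def2-SVP in the gas phase stands at 15.4 kcal/mol above the complex of the two partners; H10-N9 is 1.03 Å long (bond order 0.81), H7-N6 is 1.04 Å long (0.82), C10-H10 is 2.05 Å long (0.03), O7-H7 is 1.67 Å long (0.09).

The height of the profile comes out as a barrier of 38.6 kcal/mol in electronic energy above the complex of the two partners at B3LYP-D3(BJ)/def2-SVP in the gas phase. A single-point evaluation on the same geometries yields a barrier of 54.4 kcal/mol in electronic energy above the complex of the two partners at ωB97M-V/def2-TZVP//B3LYP-D3(BJ)/def2-SVP in the gas phase. On the height, the blind forecast of 40.0 kcal/mol for the barrier in electronic energy above the complex of the two partners at B3LYP-D3(BJ)/def2-SVP in the gas phase was 1.4 kcal/mol too high, which counts as a hit.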